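How high is the barrier in this step, and what does its transition state look like?

Let us begin with what the forecaster could see, and what not. The forecaster could see the structures and the bonds that change, and it could see no energy, length or bond order of the calculation. Here is the step as drawn: `O=[C:8]1[CH:9]=[C:1](Cl)[C@@H:4]1C1OCCO1>>O=[C:8]=[CH:9]/[C:1](Cl)=[CH:4]\C1OCCO1`. As drawn, from left to right, this step is an electrocyclic ring opening of a cyclobutenone to a vinylketene.

Read the drawing atom by atom. The reactant holds a four-membered ring. Its ring atoms are C8, C9, C1 and C4. C8 bears the carbonyl oxygen, C1 bears the chlorine, and C4 bears a dioxolane ring and one hydrogen. On the right of the arrow that ring of four carbons is open, and C8 stands at the centre of a ketene unit. C8-C4 breaks. C8-C9 rises to a double bond, C1-C4 rises to a double bond, and C9-C1 drops to a single bond.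

The forecaster reasoned that this ring should open more easily than a plain cyclobutene. It argued that C8 would already be on its way to a ketene carbon. The forecaster thought that the lone pairs of the carbonyl oxygen should support the partly broken bond. To the forecaster, the chlorine on C1 would do little to the barrier, and it might lower it slightly by induction. The oxygens of the dioxolane ring were thought to give C4 some weak help as the bond loosened. The forecaster concluded that the barrier should lie somewhat below that of the parent cyclobutenone. The forecaster pictured C8-C4 stretched well past a single bond but short of severed. The forecaster expected the bond orders to lie roughly midway, and it concluded that the transition state should be central.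

Turning to the calculation, energies are given in electronic energy at M06-2X/def2-TZVP//B3LYP-D3(BJ)/def2-SVP in the gas phase, unless something else is named, and a barrier is counted from the minimum at the reactant end of the path. The path has a single stage. The calculation arrives at a barrier in electronic energy above the minimum at the reactant end of the path at M06-2X/def2-TZVP//B3LYP-D3(BJ)/def2-SVP in the gas phase that comes to 27.7 kcal/mol. The blind forecast of 26.0 kcal/mol for the barrier in electronic energy above the minimum at the reactant end of the path at M06-2X/def2-TZVP//B3LYP-D3(BJ)/def2-SVP in the gas phase came out 1.7 kcal/mol too low, which counts as a hit. The step as a whole comes with a reaction energy of -0.1 kcal/mol in electronic energy between the minima at the two ends of the path at M06-2X/def2-TZVP//B3LYP-D3(BJ)/def2-SVP in the gas phase.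

Next comes the bond that breaks. The optimised structures have C8-C4 measuring 1.57 Å at the reactant end of the path and C8-C4 measuring 2.18 Å at the transition state. The forecast of 2.12 Å for C8-C4 came out 0.06 Å too short, which counts as a hit.

That leaves the look of the saddle point. Here by bond order is meant the Wiberg bond order in the IAO basis, by charge the IAO charge, at B3LYP-D3(BJ)/def2-SVP. The breaking bond appears as C8-C4 with a bond order of 0.37 at the transition state, and C8-C4 has covered 63% of the way to its product bond order. The three other changing bonds come out as C8-C9 with a bond order of 1.32, C1-C4 with a bond order of 1.33 and C9-C1 with a bond order of 1.39. The blind forecast that the transition state would be central does not hold: the saddle point is late.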